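`Cl[C:9]#[N+:2][O-:6].CC(C)OC(=O)[CH:1]=[CH2:4]`

Notes to self on what "the barrier" means for this cycloaddition. Start with the ring: at the transition state the reacting atoms C9, N2, O6, C4 and C1 form a ring of five atoms, with the ester carbonyl group s-cis to the C1-C4 double bond. The three-atom partner is `Cl[C:9]#[N+:2][O-:6]`, with chlorine on C9, a formal plus on N2 and a formal minus on O6. The alkene partner is `CC(C)OC(=O)[CH:1]=[CH2:4]`, where C1 carries the isopropyl ester group and C4 is the methylene end. Two new bonds are needed: C9-C1 forms and O6-C4 forms. C1-C4 drops to a single bond, and C9-N2 drops from a triple to a double bond. The product `CC(C)OC(=O)[C@H:1]1[C:9](Cl)=[N:2][O:6][CH2:4]1` has the ester-bearing C1 next to the chlorinated C9.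

Open questions for later me: how high is the saddle point, and which number do I quote when somebody asks for the barrier?

Convention before any energy: what follows is electronic energy at ωB97M-V/def2-TZVP on geometries from B3LYP-D3(BJ)/def2-SVP in the gas phase wherever nothing else is named, with each barrier counted from the separated molecules. In that convention the climb comes out as a 7.3 kcal/mol barrier in electronic energy above the separated molecules at ωB97M-V/def2-TZVP//B3LYP-D3(BJ)/def2-SVP in the gas phase.

Now the kinds of energy, one at a time. Zero-point energy is the vibrational energy that a molecule keeps even in its lowest vibrational state. With that term included I get an 8.2 kcal/mol barrier in electronic energy with zero-point energy above the separated molecules at ωB97M-V/def2-TZVP//B3LYP-D3(BJ)/def2-SVP in the gas phase. The next kind is enthalpy, and the computed value is a 7.3 kcal/mol barrier in enthalpy above the separated molecules at ωB97M-V/def2-TZVP//B3LYP-D3(BJ)/def2-SVP in the gas phase. Free energy is the step to watch, with a 21.6 kcal/mol barrier in free energy (harmonic, 1 atm) above the separated molecules at ωB97M-V/def2-TZVP//B3LYP-D3(BJ)/def2-SVP in the gas phase. Treating the low modes differently leaves a 21.1 kcal/mol barrier in free energy (low modes after Grimme, 1 atm) above the separated molecules at ωB97M-V/def2-TZVP//B3LYP-D3(BJ)/def2-SVP in the gas phase. Changing the standard state as well, the saddle point stands at a 19.2 kcal/mol barrier in free energy (low modes after Grimme, 1 M) above the separated molecules at ωB97M-V/def2-TZVP//B3LYP-D3(BJ)/def2-SVP in the gas phase. As a check on the size of that whole correction, going from electronic energy to free energy (low modes after Grimme, 1 M) at B3LYP-D3(BJ)/def2-SVP in the gas phase raises the barrier, counted from the separated molecules, by 11.9 kcal/mol.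

Then the starting point of the count. The two partners form a complex on the way in, and that complex is a zero of its own. What does the same saddle point look like from there? Back at the bare energy, the calculation finds an 11.5 kcal/mol barrier in electronic energy above the complex of the two partners at ωB97M-V/def2-TZVP//B3LYP-D3(BJ)/def2-SVP in the gas phase. In the last kind of free energy used above, the same zero gives a 13.8 kcal/mol barrier in free energy (low modes after Grimme, 1 M) above the complex of the two partners at ωB97M-V/def2-TZVP//B3LYP-D3(BJ)/def2-SVP in the gas phase. How far apart do the two zeros lie on the geometry level itself? There, counted from the complex of the two partners the barrier in electronic energy at B3LYP-D3(BJ)/def2-SVP in the gas phase is 6.5 kcal/mol higher than counted from the separated molecules. One caution: in a basis of this size each partner borrows the other's basis functions once the two are close, which lowers the complex and the transition state by a few kcal/mol against the separated molecules (basis-set superposition).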